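What do the drawn structures alone tell us? The reactant `C=[C:7]1O[CH:5]1/[C:8](C)=[C:2](\C)N` holds a ring of three atoms: C7, an oxygen and C5. C7 carries an exocyclic methylene group. C5 carries one hydrogen and the alkenyl chain, attached through C8. C8 bears a methyl group and is doubly bonded to C2, and C2 bears a methyl group and an amino group. The product `C=[C:7]1O[CH:5]=[C:8](C)[C:2]1(C)N` holds a ring of five atoms, in which C7 keeps its methylene group and its oxygen neighbour but is now joined to C2.

Which bonds must change for that? C5-C7 breaks and C7-C2 forms. C5-C8 rises to a double bond, and C8-C2 drops to a single bond. The reacting atoms at the transition state make up a ring of four atoms: C7, C5, C8 and C2.

What would somebody say who sees only these drawings? The forecaster reasoned that C5-C7 would stretch with its electrons going toward the oxygen side, so that C7 would become the nucleophilic end. The forecaster pictured the positive character spread over C5, C8 and C2, and it reasoned that the amino group would gather it at C2. It expected the opening of the small ring to come ahead of the closure of C7 onto C2, through a single saddle point but in two stages. The transition state should then be central, the forecaster argued, since the old bond would have to be substantially broken while the new one would still be unmade. The forecaster thought that the opening of the small ring and the nitrogen substituent would keep the barrier moderate.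

Before any of this can be tested, two conventions have to be fixed. For the energies, unless something else is named, an energy here is an electronic energy at B3LYP-D3(BJ)/def2-SVP in the gas phase, and a barrier is counted from the minimum at the reactant end of the path. For the bonds, the bond orders are of Wiberg's kind, in the IAO basis and the charges are IAO charges.

Where do C7 and C2 stand at the start of the stretch, and is the ring bond of C7 still whole there? In the calculation, 1% into the stretch of the path in which the bonds change, the electronic energy at B3LYP-D3(BJ)/def2-SVP in the gas phase stands at 34.1 kcal/mol above the minimum at the reactant end of the path; C7-C2 is 2.46 Å long (bond order 0.05), C5-C7 is 1.51 Å long (0.94).

How high is the top of the path? The saddle point corresponds to a barrier in electronic energy above the minimum at the reactant end of the path at B3LYP-D3(BJ)/def2-SVP in the gas phase that comes to 55.5 kcal/mol. Single-point energies on the same geometries yield a barrier in electronic energy above the minimum at the reactant end of the path at ωB97M-V/def2-TZVP//B3LYP-D3(BJ)/def2-SVP in the gas phase that comes to 57.8 kcal/mol. On the height, then, the blind forecast of 22.0 kcal/mol for the barrier in electronic energy above the minimum at the reactant end of the path at B3LYP-D3(BJ)/def2-SVP in the gas phase was 33.5 kcal/mol too low.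

Where along the stretch does this top lie? According to the computed path, the transition state lies at 35% of the stretch of the path in which the bonds change. The blind forecast that the transition state would be central does not hold: judged by how far the bond changes have come, the transition state is early.

What is left of the old bond on the way down to the product, and what is there of the new one? The place to look is beyond the saddle point, where 73% into the stretch of the path in which the bonds change, the electronic energy at B3LYP-D3(BJ)/def2-SVP in the gas phase stands at 21.4 kcal/mol above the minimum at the reactant end of the path; C7-C2 is 1.94 Å long (bond order 0.72), C5-C7 is 2.07 Å long (0.06).

Does one bond change ahead of the other? Two markers speak to that: C5-C7 is half changed at 38% of the stretch of the path in which the bonds change, and C7-C2 is half changed at 46% of that stretch. Concerning the sequence, the blind forecast that C5-C7 would change before C7-C2 along the path has the numbers leaning in its favour: they put C5-C7 ahead, though not by enough on every measure for a firm call.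

The remaining question is whether the path falls into separate parts. As to its shape, the forecast that the path would run in two stages does not hold: along the path the bonds change in one stage.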